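`Fc1ccccc1[C@@H:5]([CH3:7])[O:3][CH:8]=[O:2]>>Fc1ccccc1[CH:5]=[CH2:7].[O:3]=[CH:8][OH:2]`

`N#Cc1ccc([C@H:5]([CH3:7])[O:3][CH:8]=[O:2])cc1>>N#Cc1ccc([CH:5]=[CH2:7])cc1.[O:3]=[CH:8][OH:2]`

Each of the two reactions drawn here, read from left to right, is an ester pyrolysis (syn elimination of an acid from a carboxylic or carbonic ester).

The reacting core is the same in the 2-fluorophenyl member and the 4-cyanophenyl member: each reactant is a formate ester. In each, C5 carries one hydrogen, the methyl carbon C7, an aromatic ring and the ester oxygen O3. O3 is bonded to the formyl carbon C8, and C8 carries the carbonyl oxygen O2. H7 is one of the three hydrogens on C7. The reacting atoms H7, C7, C5, O3, C8 and O2 form a ring of six atoms. H7-O2 forms, H7-C7 breaks and C5-O3 breaks. C7-C5 rises to a double bond, O3-C8 rises to a double bond, and C8-O2 drops to a single bond. The one group changed is the aromatic ring on C5, an atom that loses a bond. The 2-fluorophenyl member has a fluorine on the ring carbon next to the one attached to C5; the 4-cyanophenyl member has a cyano group on the ring carbon opposite that attachment. In each member the substituent stands on the ring, off the reacting atoms. The products of each reaction are formic acid, with the former H7 bonded to O2, and a styrene that keeps the substituted ring on C5 and has C7 as its methylene end.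

One set of geometries, from B3LYP-D3(BJ)/def2-SVP, serves both levels; all barriers here are electronic energies in the gas phase; for either member a barrier is the height above the reactant at its lowest located minimum; which barrier is the lower is said only for gaps over 1.0 kcal/mol. The 2-fluorophenyl member comes to a barrier of 43.5 kcal/mol at B3LYP-D3(BJ)/def2-SVP, the 4-cyanophenyl member to one of 44.3 kcal/mol; the gap, 0.8 kcal/mol, is too close to call. At B3LYP-D3(BJ)/def2-TZVP the calculation gives 41.8 kcal/mol for the 2-fluorophenyl member and 43.1 kcal/mol for the 4-cyanophenyl member: the 2-fluorophenyl member has the lower one, by 1.3 kcal/mol. The change from B3LYP-D3(BJ)/def2-SVP to B3LYP-D3(BJ)/def2-TZVP moves the 2-fluorophenyl member's barrier by -1.7 kcal/mol and the 4-cyanophenyl member's by -1.2 kcal/mol; the gap between the two, counted as the 4-cyanophenyl member's barrier less the 2-fluorophenyl member's, changes from +0.8 kcal/mol to +1.3 kcal/mol, by 0.5 kcal/mol. Across 157 counted pairs of 169 reactions in this class, the median size of a barrier's move is 1.2 kcal/mol, that of a gap's move 0.5 kcal/mol; 1.2 kcal/mol or less holds for eight of ten gaps; among the 105 pairs with a called gap at B3LYP-D3(BJ)/def2-SVP the order is the same at B3LYP-D3(BJ)/def2-TZVP for 94, the other way round for none and too close to call for 11; the count holds this pair too. Turning to a further pair of the class, the gap at B3LYP-D3(BJ)/def2-SVP stands for the gap at B3LYP-D3(BJ)/def2-TZVP, give or take 1.2 kcal/mol in eight cases of ten; the barriers themselves move at least twice as far: 1.2 kcal/mol in the median against 0.5 kcal/mol; what is counted is how the change of level carries through a pair, not the error of either level. Worked on this pair: a move of 0.5 kcal/mol, within the 1.2 kcal/mol that eight of ten keep; too close to call at B3LYP-D3(BJ)/def2-SVP, the pair's order is called at B3LYP-D3(BJ)/def2-TZVP: the 2-fluorophenyl member has the lower barrier.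

How often such an estimate holds was counted on some computed cases of the class; for further cases it may hold less often.

With the geometries unchanged, a better level, ωB97M-V/def2-TZVP, gives barriers of 49.6 kcal/mol for the 2-fluorophenyl member and 50.7 kcal/mol for the 4-cyanophenyl member.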